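`C[CH:9]=[C:4]=O.CC(C)[CH:2]=[O:3]>>CC(C)[C@H:2]1[C@H:9](C)[C:4](=O)[O:3]1` and `C[CH:9]=[C:4]=O.FC(F)(F)[CH:2]=[O:3]>>C[C@@H:9]1[C:4](=O)[O:3][C@H:2]1C(F)(F)F`.

As drawn, from left to right, either reaction is a [2+2] cycloaddition of a ketene with a carbonyl compound to a beta-lactone.

Both reactions start from the same ketene, `C[CH:9]=[C:4]=O`, in which C4 stands between C9 and the ketene oxygen, joined to each by a double bond, while C9 carries a methyl group and a hydrogen. Its partner in each reaction is an aldehyde, with C2 as the carbonyl carbon and O3 as the carbonyl oxygen. The bond changes are common to both reactions: two bonds form, C9-C2 and C4-O3. C9-C4 drops to a single bond, and C2-O3 drops to a single bond. One group differs, and it stands on C2. In the isopropyl member, the aldehyde `CC(C)[CH:2]=[O:3]` carries an isopropyl group on C2; in the trifluoromethyl member, the aldehyde `FC(F)(F)[CH:2]=[O:3]` carries a trifluoromethyl group on that atom. The varied group is thus attached directly to a reacting atom, at one end of the new C9-C2 bond. The products are beta-lactones: `CC(C)[C@@H:2]1[O:3][C:4](=O)[C@H:9]1C` for the isopropyl member and `C[C@@H:9]1[C:4](=O)[O:3][C@H:2]1C(F)(F)F` for the trifluoromethyl member. Each product contains a four-membered ring. In that ring, O3 is bonded to C2 and C4, and C9 is bonded to C2 and C4. C4 bears the carbonyl oxygen, C9 bears the methyl group, and C2 bears the varied group.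

For either member a barrier is the height above the separated molecules; both kinds of energy rest on the geometries computed at B3LYP-D3(BJ)/def2-SVP, and the harmonic frequencies are computed there too; no lower barrier is named where the two lie within 1.0 kcal/mol; the barriers are given at B3LYP-D3(BJ)/def2-SVP, in the gas phase, all of them; for the free energies every molecule counts as an ideal gas at 1 atm and 298.15 K; at the saddle point the two molecules move as one: of two molecules' translation and rotation only one molecule's is left, and the free energy counts that loss where the electronic energy does not.

The barriers in electronic energy are 18.9 kcal/mol for the isopropyl member and 15.5 kcal/mol for the trifluoromethyl member: the trifluoromethyl member has the lower barrier, by 3.4 kcal/mol.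

In free energy the calculation gives 32.6 kcal/mol for the isopropyl member and 29.7 kcal/mol for the trifluoromethyl member: the two lie 2.9 kcal/mol apart, and the trifluoromethyl member has the lower barrier.

The barriers move by +13.7 kcal/mol for the isopropyl member and by +14.2 kcal/mol for the trifluoromethyl member between electronic energy and free energy; the gap, the trifluoromethyl member's barrier less the isopropyl member's, goes from -3.4 kcal/mol to -2.9 kcal/mol: a move of 0.5 kcal/mol.

Over 461 counted pairs, made of 357 reactions of this class, by size, the median move is 14.1 kcal/mol for a barrier and 0.3 kcal/mol for a gap, and eight gaps of ten move by 0.8 kcal/mol or less; where the gap is called in electronic energy, in 338 pairs, the order holds in free energy in 325, turns in none and is too close to call in 13; this pair is one of those counted.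

When a further pair of the class is taken up, the estimate of the gap in free energy is the gap in electronic energy, to within 0.8 kcal/mol in eight cases of ten; the barriers themselves move at least twice as far: 14.1 kcal/mol in the median against 0.3 kcal/mol; how true the harmonic treatment is lies outside these numbers.

Worked on this pair: a move of 0.5 kcal/mol, within the allowance of 0.8 kcal/mol; and the order stands: the lower barrier is the trifluoromethyl member's in electronic energy and in free energy.

How often such an estimate holds was counted on some computed cases of the class; for further cases it may hold less often.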